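Student: For `N#Cc1ccc([N:2]=[N+:3]=[N-:5])cc1.C[C:1]1=[C:7](C)C(=O)OC1=O>>C[C@:1]12C(=O)OC(=O)[C@@:7]1(C)[N:5]=[N:3][N:2]2c1ccc(C#N)cc1`, how much does the barrier depend on the level of theory?

Tutor: Two new bonds have to be made, N2-C1 and N5-C7, and the drawing shows nothing cut outright. C1-C7 drops to a single bond, and N2-N3 drops to a single bond. Now look at the partners. C1 and C7 each carry a methyl group and belong to a ring of five atoms that also holds two carbonyl groups and a ring oxygen. N2 of the azide carries the benzene ring with the cyano group. In the product, C1, C7, N5, N3 and N2 make up a new ring of five atoms, fused to the old one along C1-C7.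

As drawn, from left to right, this step is a 1,3-dipolar cycloaddition of an azide to an alkene.

At the saddle point the reacting atoms form a ring of five atoms. That saddle point and the minima on both sides were optimised at B3LYP-D3(BJ)/def2-SVP, and every other level is a single point on those geometries. Two questions are open. How high is the saddle point at each level? And what energy separates the two sides of the reaction at each level?

Energies are given in electronic energy at B3LYP-D3(BJ)/def2-SVP in the gas phase and a barrier is counted from the separated molecules, unless something else is named.

Take the shifts one level at a time. To begin with, set against B3LYP-D3(BJ)/def2-SVP, B3LYP/6-31G(d)//B3LYP-D3(BJ)/def2-SVP raises the barrier, counted from the separated molecules, by 9.7 kcal/mol; both barriers are in electronic energy in the gas phase. The next level keeps that basis set, and set against B3LYP-D3(BJ)/def2-SVP, B3LYP-D3(BJ)/6-31G(d)//B3LYP-D3(BJ)/def2-SVP lowers the barrier, counted from the separated molecules, by 1.1 kcal/mol; both barriers are in electronic energy in the gas phase. Now another functional enters, and set against B3LYP-D3(BJ)/def2-SVP, M06-2X/6-311+G(d,p)//B3LYP-D3(BJ)/def2-SVP raises the barrier, counted from the separated molecules, by 4.8 kcal/mol; both barriers are in electronic energy in the gas phase. With its other basis set, set against B3LYP-D3(BJ)/def2-SVP, M06-2X/6-31G(d)//B3LYP-D3(BJ)/def2-SVP raises the barrier, counted from the separated molecules, by 3.7 kcal/mol; both barriers are in electronic energy in the gas phase. One level remains, and set against B3LYP-D3(BJ)/def2-SVP, ωB97X-D/6-311+G(d,p)//B3LYP-D3(BJ)/def2-SVP raises the barrier, counted from the separated molecules, by 5.4 kcal/mol; both barriers are in electronic energy in the gas phase.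

What are the barriers themselves? The geometry's own level stands at the head here, and the others come in the order just taken: one set of structures, the saddle point and the minima on both sides as optimised at B3LYP-D3(BJ)/def2-SVP, gives a barrier in electronic energy above the separated molecules in the gas phase of 14.8 kcal/mol at B3LYP-D3(BJ)/def2-SVP, 24.5 kcal/mol at B3LYP/6-31G(d), 13.7 kcal/mol at B3LYP-D3(BJ)/6-31G(d), 19.6 kcal/mol at M06-2X/6-311+G(d,p), 18.5 kcal/mol at M06-2X/6-31G(d) and 20.2 kcal/mol at ωB97X-D/6-311+G(d,p).

Now the two sides of the reaction, in the same order of levels. The step starts from a reaction energy that comes to -17.3 kcal/mol in electronic energy between the separate, relaxed molecules of the two sides at B3LYP-D3(BJ)/def2-SVP in the gas phase. Next stands a reaction energy that comes to -7.2 kcal/mol in electronic energy between the separate, relaxed molecules of the two sides at B3LYP/6-31G(d)//B3LYP-D3(BJ)/def2-SVP in the gas phase. Then comes a reaction energy that comes to -18.0 kcal/mol in electronic energy between the separate, relaxed molecules of the two sides at B3LYP-D3(BJ)/6-31G(d)//B3LYP-D3(BJ)/def2-SVP in the gas phase. The calculation continues with a reaction energy that comes to -20.4 kcal/mol in electronic energy between the separate, relaxed molecules of the two sides at M06-2X/6-311+G(d,p)//B3LYP-D3(BJ)/def2-SVP in the gas phase. After that stands a reaction energy that comes to -23.6 kcal/mol in electronic energy between the separate, relaxed molecules of the two sides at M06-2X/6-31G(d)//B3LYP-D3(BJ)/def2-SVP in the gas phase. The list closes with a reaction energy that comes to -20.4 kcal/mol in electronic energy between the separate, relaxed molecules of the two sides at ωB97X-D/6-311+G(d,p)//B3LYP-D3(BJ)/def2-SVP in the gas phase.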